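`N#CC[C:8](COC/[CH:3]=[CH:7]/[CH:6]=[CH2:4])=[CH2:5]`

A single open chain carries both reacting units, and the groups on them can be read off the drawing: C8 bears a cyanomethyl group, the methylene end C5 and an arm that runs through the ether oxygen, while C3 bears a hydrogen and the far end of that same arm: `N#CC[C:8](COC/[CH:3]=[CH:7]/[CH:6]=[CH2:4])=[CH2:5]>>N#CC[C@:8]12COC[C@H:3]1[CH:7]=[CH:6][CH2:4][CH2:5]2`.

As drawn, from left to right, this step is an intramolecular Diels-Alder reaction.

The reactant, `[CH2:4]=[CH:6]/[CH:7]=[CH:3]/COC[C:8](=[CH2:5])CC#N`, has two reacting parts. At one end of the chain lies the diene, the four carbons C3, C7, C6 and C4. C4 is a bare methylene end. C6 and C7 each carry one hydrogen and stand inside the diene. C3 is the substituted end, joined to a methylene that is bonded to the ether oxygen. At the other end of the chain lies the second alkene, with C5 as a bare methylene end. C8 has no hydrogen: besides C5 it bears the cyanomethyl group and a methylene bonded to the same ether oxygen. The tether between C3 and C8 counts three atoms: methylene, oxygen, methylene. The cyano group stands one carbon removed from C8.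

Two bonds form. C4-C5 joins the two methylene ends, and C3-C8 joins the substituted end of the diene to the alkene carbon that carries no hydrogen. C7-C3 drops to a single bond, C4-C6 drops to a single bond, and C5-C8 drops to a single bond. C6-C7 rises to a double bond. The cyano group and the ether oxygen take part in none of these changes.

The product, `N#CC[C@@:8]12[CH2:5][CH2:4][CH:6]=[CH:7][C@@H:3]1COC2`, is a bicycle: a six-membered carbocycle holding one double bond, fused to a five-membered ring that holds the ether oxygen. C8 now bears four carbons, and C3 bears three carbons and one hydrogen; both are drawn as stereocentres.

B3LYP-D3(BJ)/def2-SVP for energies, geometries and harmonic frequencies alike, an ideal gas at 298.15 K and 1 atm; in this class one molecule passes through the saddle point, and barriers count from the reactant at its lowest located minimum. A Gibbs free energy of activation adds to the electronic barrier the changes in zero-point energy, thermal enthalpy and, times minus the temperature, entropy. In electronic energy 21.5 kcal/mol, in free energy 24.5 kcal/mol: this reaction's correction comes to +3.0 kcal/mol. One molecule keeps its translation and nearly all its rotation: the entropy term alone comes to +3.7 kcal/mol. Four in five of 338 counted reactions of the class show a correction from +2.8 kcal/mol to +5.1 kcal/mol, median +4.1 kcal/mol; here it lies inside that range. Among these reactions a correction of +4.1 kcal/mol brought the electronic barrier to the one in free energy, within a margin of 1.3 kcal/mol, in at least four cases in five. Here: 21.5 kcal/mol plus 4.1 kcal/mol makes 25.6 kcal/mol, against 24.5 kcal/mol computed: 1.1 kcal/mol apart, inside the margin.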